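The forecaster had the structures, the bonds that change, the level of theory and the medium in front of it, and it had no number from the calculation: no energy, no length, no bond order. What lay before it was the step as drawn: `C[S@:3](=[O:5])[C:6](C)(C)[CH2:4]CC(=O)C(F)(F)F>>C[S:3][OH:5].C[C:6](C)=[CH:4]CC(=O)C(F)(F)F`. As drawn, from left to right, this step is a sulfoxide syn elimination.

The drawing itself gives a good deal. Sulfur S3 carries a methyl group, the oxygen O5 and the carbon C6. C6 bears two methyl groups and is joined to C4. C4 is a methylene carbon that holds H4, and its chain runs through one further methylene to a ketone with a trifluoromethyl group. Across the arrow the H4-O5 bond forms, H4-C4 breaks and C6-S3 breaks, while C4-C6 rises to a double bond and S3-O5 drops to a single bond. The drawing leaves two things open: how high the saddle point lies, and how far each of these bonds has gone when the path reaches it.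

The forecaster reasoned that the carbon-sulfur bond should be weak at a carbon bearing two methyl groups. It expected the trisubstituted alkene to help as well. It thought both features would pull the barrier down. The forecaster judged the ketone too remote to acidify H4 directly. It expected a mild withdrawal of electron density through the chain and nothing more. The small methyl group on sulfur, it reasoned, would leave the cyclic geometry undisturbed. For the transition state the forecaster expected a hydrogen transfer in progress and unfinished. It expected H4 to stand closer to O5 than to C4. The forecaster thought the bond from C4 should be stretched substantially, and that the bond to O5 should still exceed a normal hydroxyl length. The carbon-sulfur bond should also be partly broken. The forecaster judged the transition state central, since making and breaking should be comparable and the geometry should lie midway between the two ends.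

The calculation now takes over, and the energy comes first. What follows is electronic energy at ωB97M-V/def2-TZVP on geometries from B3LYP-D3(BJ)/def2-SVP in the gas phase, with each barrier counted from the minimum at the reactant end of the path, wherever nothing else is named. How high is the saddle point? The calculation gives a 31.2 kcal/mol barrier above the minimum at the reactant end of the path, in electronic energy at ωB97M-V/def2-TZVP//B3LYP-D3(BJ)/def2-SVP in the gas phase. The blind forecast of 24.0 kcal/mol for the barrier in electronic energy above the minimum at the reactant end of the path at ωB97M-V/def2-TZVP//B3LYP-D3(BJ)/def2-SVP in the gas phase lies 7.2 kcal/mol under the calculated value. The energy balance of the step as a whole comes to an 8.6 kcal/mol reaction energy between the minima at the two ends of the path, in electronic energy at ωB97M-V/def2-TZVP//B3LYP-D3(BJ)/def2-SVP in the gas phase.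

The geometry is the next question, and the migrating hydrogen is the place to begin. Where does it stand at the saddle point? On the carbon side, the path opens with an H4-C4 distance of 1.10 Å at the reactant end of the path, and the transition state has an H4-C4 distance of 1.31 Å at the transition state. The forecast of 1.35 Å for H4-C4 is 0.04 Å longer than the calculated value and counts as a hit. On the oxygen side, the optimised structures give an H4-O5 distance of 0.98 Å at the product end of the path, and then an H4-O5 distance of 1.30 Å at the transition state. The forecast of 1.25 Å for H4-O5 is 0.05 Å shorter than the calculated value and counts as a hit. The carbon-sulfur bond remains, and for it the calculation has a C6-S3 distance of 1.90 Å at the reactant end of the path, and then a C6-S3 distance of 2.50 Å at the transition state.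

Distances alone leave the electronic side of the matter open, and two further measures speak to it. By bond order is meant the Wiberg bond order in the IAO basis, by charge the IAO charge, at B3LYP-D3(BJ)/def2-SVP. On sulfur the path opens with a charge of 1.00 e on S3 at the reactant end of the path, and the transition state has a charge of 0.59 e on S3 at the transition state. On oxygen the corresponding pair is a charge of -0.88 e on O5 at the reactant end of the path, and then a charge of -0.70 e on O5 at the transition state. The hydrogen in transit carries a charge of 0.12 e on H4 at the reactant end of the path, and then a charge of 0.23 e on H4 at the transition state.

How far has each bond come at the saddle point? The computed structure has a bond order of 0.39 for H4-O5, alongside a bond order of 0.49 for H4-C4 and a bond order of 0.37 for C6-S3. The bond order of H4-C4 at the transition state, 0.49, is larger than that of C6-S3, 0.37. The bond between the two future alkene carbons stands at a bond order of 1.30 for C4-C6 at the transition state. Measured against the two ends of the path, H4-O5 has covered 48% of the way to its product bond order, and H4-C4 has covered 50% of the way to its product bond order. C6-S3 has covered 55% of the way to its product bond order. H4-C4 and H4-O5 are about equally far along at the transition state, and C6-S3 and H4-C4 are about equally far along at the transition state. On average the three forming and breaking bonds stand at 51% of their change in bond order at the transition state. The same structure has a synchronicity of 0.96 at the transition state. The path runs in one stage. The blind forecast that the transition state would be central holds: this is a central transition state.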